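`CC(=O)OC[N+:4]([BH-:5](C)C)=[CH2:6]>>CC(=O)OC[N:4]([B:5](C)C)[CH3:6]`

`C[BH-:5](C)[N+:4](C1CCC1)=[CH2:6]>>C[B:5](C)[N:4](C1CCC1)[CH3:6]`

As drawn, from left to right, either reaction is a hydride shift from boron to carbon in the Lewis adduct of a borane and an imine.

In the acetoxymethyl member and the cyclobutyl member the reacting atoms are the same four. B5 is a four-coordinate boron with a formal negative charge; it carries two methyl groups and the hydrogen H5 and is bonded to N4. N4 bears a formal positive charge and is joined by a double bond to C6, a terminal methylene carbon. In both reactions the B5-H5 bond breaks and the H5-C6 bond forms, and the C6-N4 bond drops to a single bond. The one group that is changed stands on N4, the atom between B5 and C6, and N4 keeps the same three neighbours from reactant to product. In the acetoxymethyl member that group is a methylene carbon bearing the oxygen of an acetate ester; in the cyclobutyl member it is a four-membered carbon ring, attached through one ring carbon. No bond within either group forms or breaks. Each product is neutral: C6 is now a methyl group on N4, and B5, three-coordinate, carries its two methyl groups and N4.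

The two barriers have the same kind of zero: the reactant at its lowest located minimum; the numbers compared are electronic energies in the gas phase; the energies at both levels rest on the geometries optimised at B3LYP-D3(BJ)/def2-SVP; gaps of 1.0 kcal/mol or less are left uncalled. At B3LYP-D3(BJ)/def2-SVP, the acetoxymethyl member has a barrier of 25.4 kcal/mol and the cyclobutyl member one of 27.5 kcal/mol; the acetoxymethyl member's is the lower by 2.1 kcal/mol. At ωB97M-V/def2-TZVP the barrier is 24.2 kcal/mol for the acetoxymethyl member and 27.0 kcal/mol for the cyclobutyl member: the two lie 2.8 kcal/mol apart, and the acetoxymethyl member has the lower barrier. The change from B3LYP-D3(BJ)/def2-SVP to ωB97M-V/def2-TZVP moves the acetoxymethyl member's barrier by -1.2 kcal/mol and the cyclobutyl member's by -0.5 kcal/mol; with its sign, as the cyclobutyl member's barrier less the acetoxymethyl member's, the gap reads +2.1 kcal/mol and then +2.8 kcal/mol: a move of 0.7 kcal/mol. For the 130 pairs counted in this class, which 95 reactions make up, a gap moves by 0.8 kcal/mol in the median where a barrier moves by 0.7 kcal/mol (sizes alone), and by 1.5 kcal/mol or less in eight pairs of ten; of the 83 pairs whose gap is called at B3LYP-D3(BJ)/def2-SVP, the order at ωB97M-V/def2-TZVP is the same in 69, the reverse in none and too close to call in 14; the count takes in this pair too. Turning to a further pair of the class, the gap at B3LYP-D3(BJ)/def2-SVP stands for the gap at ωB97M-V/def2-TZVP, give or take 1.5 kcal/mol in eight cases of ten; a barrier by itself moves by 0.7 kcal/mol in the median, no further than a gap (0.8 kcal/mol); the 1.5 kcal/mol comes from the spread of the gaps' moves and says nothing of the error of either level. Here the gap moves by 0.7 kcal/mol, which is within the allowance of 1.5 kcal/mol; the pair's order holds: the acetoxymethyl member has the lower barrier at B3LYP-D3(BJ)/def2-SVP and at ωB97M-V/def2-TZVP.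

How often such an estimate holds was counted on some computed cases of the class; for further cases it may hold less often.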